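What barrier and what transition state belong to the step `O=[C:4]=[C:6](Cl)Cl.FC(F)(F)[C:9]#[CH:3]>>O=[C:4]1[C:6](Cl)(Cl)[C:9](C(F)(F)F)=[CH:3]1`?

The forecaster reasoned that the two new carbon-carbon bonds should form to different extents at the transition state. The step drawn here, read from left to right, is a [2+2] cycloaddition of a ketene with an alkyne to a cyclobutenone. Partner A is `O=[C:4]=[C:6](Cl)Cl`, which bears C4 and C6, and partner B is `[CH:3]#[C:9]C(F)(F)F`, which bears C3 and C9. The product `O=[C:4]1[CH:3]=[C:9](C(F)(F)F)[C:6]1(Cl)Cl` is drawn with a four-membered ring. C4-C3 and C6-C9 form in this step, C6-C4 drops to a single bond, and C3-C9 drops to a double bond. C4 carries the oxygen, C6 carries the two chlorines, C3 is the terminal alkyne carbon with its hydrogen, and C9 carries the trifluoromethyl group.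

The forecaster argued that C4 should act as the electrophilic site and that C3 should be the more exposed nucleophilic end. It reasoned that C4-C3 should therefore be the first and shorter bond at the transition state, and that C6-C9 should lag far behind. The forecaster expected the two chlorines on C6 and the trifluoromethyl group on C9 to hold that second bond back.

On the barrier, the forecaster reasoned that an alkyne should be a reluctant partner because its stiff triple bond gains less by bending. It argued that the trifluoromethyl group should draw electron density from the alkyne and work against an electron-poor ketene. The dichloro substitution was thought to help the first attack, but the forecaster judged that the pairing of two electron-poor partners should still weigh on the barrier. The forecaster added that entropy should still cost something at the transition state. The forecaster concluded that the transition state should be early because the ring closure should release much energy and the second bond should have hardly begun.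

The height of the barrier comes next. Barriers are counted from the complex of the two partners; unless something else is named they are given in free energy (harmonic, 1 atm), in the gas phase, at ωB97M-V/def2-TZVP//B3LYP-D3(BJ)/def2-SVP. Keeping the structures of the saddle point and of the minima on both sides as B3LYP-D3(BJ)/def2-SVP gave them, the barrier in free energy (harmonic, 1 atm) above the complex of the two partners in the gas phase is 25.0 kcal/mol at B3LYP-D3(BJ)/def2-SVP, 23.1 kcal/mol at B3LYP-D3(BJ)/6-31G(d), 22.1 kcal/mol at PBE0-D3(BJ)/def2-SVP, 30.1 kcal/mol at ωB97X-D/def2-TZVP and 31.1 kcal/mol at ωB97M-V/def2-TZVP. The blind forecast of 31.0 kcal/mol for the barrier in free energy (harmonic, 1 atm) above the complex of the two partners at ωB97M-V/def2-TZVP//B3LYP-D3(BJ)/def2-SVP in the gas phase lies 0.1 kcal/mol under the calculated value and counts as a hit. Over the whole step the path has a -44.9 kcal/mol reaction energy in free energy (harmonic, 1 atm) between the minima at the two ends of the path at ωB97M-V/def2-TZVP//B3LYP-D3(BJ)/def2-SVP in the gas phase.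

The geometry of the saddle point comes after the energy. This structure has a single imaginary frequency of 385i cm-1. Of the stretching of the two forming bonds in the imaginary mode, C4-C3 makes up 99%. The optimised structure has C6-C9 measuring 2.88 Å at the transition state. The forecast of 2.75 Å for C6-C9 is 0.13 Å shorter than the calculated value and counts as a hit. For the other forming bond, the same structure has C4-C3 measuring 1.79 Å. The forecast of 2.05 Å for C4-C3 is 0.26 Å longer than the calculated value. The product structure has C6-C9 measuring 1.52 Å at the product end of the path and C4-C3 measuring 1.50 Å.

How far the bonds have come is the last question. By bond order is meant the Wiberg bond order in the IAO basis, by charge the IAO charge, at B3LYP-D3(BJ)/def2-SVP. The saddle point has C6-C9 with a bond order of 0.13 at the transition state and C4-C3 with a bond order of 0.49. Among the bonds of the two partners, it has C6-C4 with a bond order of 1.41 and C3-C9 with a bond order of 2.37. Between the partners, partner A has taken up 0.15 e of charge at the transition state, and partner B has given up 0.15 e of charge at the transition state. The path runs in two stages through a single transition state, with no minimum between them. C6-C9 has made 13% of its change in bond order at the transition state, and C4-C3 has made 49% of its change in bond order. The two forming bonds have made 31% of their change in bond order on average. The step has a synchronicity of 0.42 at the transition state. The blind forecast that the transition state would be early holds: this is an early transition state.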